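`C[CH:3]=[O:6].N[C:5]1([OH:8])C[CH2:9]1`

Look at the bonds, class. C3-C9 forms and O6-H8 forms, while C9-C5 breaks and O8-H8 breaks. That makes two new bonds and two lost ones. In the same step C5-O8 rises to a double bond and C3-O6 drops to a single bond.

Where do these atoms sit? You start from `C[CH:3]=[O:6]`, with its carbon-oxygen double bond C3-O6, and from `N[C:5]1([OH:8])C[CH2:9]1`, a ring of three carbons in which C5 bears an amino group and the hydroxyl group O8-H8. And what do you get? H8 passes from O8 to O6, C9 passes from C5 to C3, the ring opens, and `C[CH:3]([OH:6])[CH2:9]C[C:5](N)=[O:8]` is an open chain with a hydroxyl group on C3 and an amide group at C5. At the saddle point the reacting atoms C3, O6, H8, O8, C5 and C9 form a ring of six atoms.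

The saddle point and the minima on both sides were optimised at B3LYP-D3(BJ)/def2-SVP, and M06-2X/def2-TZVP and ωB97M-V/def2-TZVP are single points on those geometries. That leaves you two open questions: how high is the barrier to this step, and how far does that number differ from level to level?

For the energies, the level is B3LYP-D3(BJ)/def2-SVP in the gas phase and the energies are given in electronic energy, unless something else is named; a barrier is counted from the separated molecules. Start with the shifts. In the calculation, going from B3LYP-D3(BJ)/def2-SVP to M06-2X/def2-TZVP//B3LYP-D3(BJ)/def2-SVP, in electronic energy in the gas phase, raises the barrier, counted from the separated molecules, by 8.3 kcal/mol. And the other single-point level? Here, going from B3LYP-D3(BJ)/def2-SVP to ωB97M-V/def2-TZVP//B3LYP-D3(BJ)/def2-SVP, in electronic energy in the gas phase, raises the barrier, counted from the separated molecules, by 8.6 kcal/mol.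

What are the barriers themselves? From the calculation, in the same order of levels, with the saddle point and the minima on both sides kept as optimised at B3LYP-D3(BJ)/def2-SVP, the barrier in electronic energy above the separated molecules in the gas phase comes to 13.5 kcal/mol at B3LYP-D3(BJ)/def2-SVP, 21.7 kcal/mol at M06-2X/def2-TZVP and 22.1 kcal/mol at ωB97M-V/def2-TZVP.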